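`C[Si](C)(C)C[CH2:4][CH2:9][O:5][CH:2]=[O:8]>>C[Si](C)(C)C[CH:4]=[CH2:9].[O:5]=[CH:2][OH:8]`

`COC(=O)c1ccc([CH2:4][CH2:9][O:5][CH:2]=[O:8])cc1>>COC(=O)c1ccc([CH:4]=[CH2:9])cc1.[O:5]=[CH:2][OH:8]`

Taken from left to right as drawn, the one reaction is an ester pyrolysis (syn elimination of an acid from a carboxylic or carbonic ester) and so is the other.

The (trimethylsilyl)methyl member and the 4-(methoxycarbonyl)phenyl member share the same working chain: C4, carrying H4, is joined to the methylene carbon C9, then comes O5, then the formyl carbon C2 with its double bond to O8. The left-hand side of each reaction holds one molecule, a formate ester. The right-hand side holds two molecules, an alkene and formic acid.

The bond changes are common to both members. The right-hand side has the new bond H4-O8, and H4-C4 and C9-O5 are gone. C4-C9 rises to a double bond, and this is the alkene, with C9 as its methylene end. O5-C2 rises to a double bond and C2-O8 drops to a single bond. In the formic acid, O5 is the carbonyl oxygen and O8 is the hydroxyl oxygen carrying the former H4.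

The group that changes from one member to the other sits on C4, an atom whose bonds change. On the left-hand side it shares that carbon with H4, and on the right-hand side it is on the inner alkene carbon. In the (trimethylsilyl)methyl member, a methylene joins C4 to the silicon, which carries three methyl groups. In the 4-(methoxycarbonyl)phenyl member, a benzene ring is bonded to C4 through one ring carbon, and the methyl ester stands further off, on the ring carbon opposite.

Lower means more negative or less positive, and a lower member is named only where the two differ by more than 1.0 kcal/mol; structures are not part of the comparison: reactants and products are those of B3LYP-D3(BJ)/def2-SVP, and so are the harmonic frequencies; right-hand side less left-hand side, taken between the separate, relaxed molecules of the two sides: that is either member's reaction energy; only the kind of energy changes; level and medium stay B3LYP-D3(BJ)/def2-SVP and the gas phase; each free energy is that of ideal gases at 1 atm and 298.15 K; where one molecule becomes two, vibration is traded for the free motion of a further molecule, and the entropy so gained puts the reaction energy in free energy below the electronic one.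

For the reaction energy in electronic energy the calculation returns 19.1 kcal/mol for the (trimethylsilyl)methyl member and 17.5 kcal/mol for the 4-(methoxycarbonyl)phenyl member; the difference comes to 1.6 kcal/mol, and the lower value belongs to the 4-(methoxycarbonyl)phenyl member.

Taken in free energy, the reaction energy is 3.0 kcal/mol in the (trimethylsilyl)methyl member's case and 2.8 kcal/mol in the 4-(methoxycarbonyl)phenyl member's; with a difference of 0.2 kcal/mol no lower member is named.

The 4-(methoxycarbonyl)phenyl member's reaction energy less the (trimethylsilyl)methyl member's equals the energy of an exchange on paper, in which the 4-(methoxycarbonyl)phenyl member's reaction runs forwards and the (trimethylsilyl)methyl member's backwards.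

Between electronic energy and free energy the shifts in reaction energy are -16.1 kcal/mol for the (trimethylsilyl)methyl member, -14.7 kcal/mol for the 4-(methoxycarbonyl)phenyl member; the difference reads -1.6 kcal/mol in electronic energy and -0.2 kcal/mol in free energy and so changes by 1.4 kcal/mol.

For this class the count runs over 156 pairs, which draw on 168 reactions: signs aside, the median is 14.8 kcal/mol for a reaction energy's shift and 0.5 kcal/mol for a difference's change, and 1.0 kcal/mol bounds the change in eight pairs out of ten; 87 pairs can be ranked in electronic energy, and in free energy the ranking is unchanged in 72, reversed in none and lost, as too close, in 15; this pair was itself counted.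

In the case of one more pair from this class, the difference in electronic energy is kept as the estimate in free energy, with 1.0 kcal/mol either way covering eight cases out of ten; of the 87 ranked pairs the ranking survives in 72; single reaction energies are shifted at least twice as much, 14.8 kcal/mol against 0.5 kcal/mol in the median; agreement between the two settings is counted; the accuracy of the harmonic treatment is a separate matter.

This pair's own difference changes by 1.4 kcal/mol between the two settings, outside the rule's 1.0 kcal/mol; and a ranking is possible in electronic energy (the 4-(methoxycarbonyl)phenyl member lower) but not in free energy.

How often such an estimate holds was counted on some computed cases of the class; for further cases it may hold less often.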